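Start with the drawing. The reaction is `C1C[N+:7]([O-:1])=[CH:2]C1.C[C:6](C)=[CH:3]CC#N>>C[C:6]1(C)[O:1][N:7]2CCC[C@H:2]2[C@@H:3]1CC#N`. On the left stands the five-membered cyclic nitrone `[O-:1][N+:7]1=[CH:2]CCC1`: O1 sits on N7, which carries the formal plus charge, and N7 is double-bonded to C2, a ring carbon with one hydrogen. The alkene is `C[C:6](C)=[CH:3]CC#N`: C6 carries two methyl groups, while its neighbour C3 carries one hydrogen and a cyanomethyl group, which places the cyano group one carbon away from C3.

As drawn, from left to right, this step is a 1,3-dipolar cycloaddition of a nitrone to an alkene.

C2-C3 forms and O1-C6 forms, while C2-N7 and C3-C6 each drop to a single bond. The product holds a new five-membered ring fused to the old one. The transition state here is the exo one.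

How hard should this be? The forecaster reasoned that the two methyl groups on C6 would push the barrier up somewhat. The forecaster assumed that the cyano group would act only as a mild inductive pull. It expected the trisubstituted alkene and this weak remote group to fix the height of the barrier. Trading a carbon-carbon pi bond and the nitrone pi system for two new sigma bonds should release energy. The forecaster thought that a fully substituted carbon and a fused bicyclic ring would temper that release.

Now for the energies. One saddle point can carry several barrier figures, all of them correct. What follows is electronic energy at ωB97M-V/def2-TZVP on geometries from B3LYP-D3(BJ)/def2-SVP in the gas phase, with each barrier counted from the separated molecules, wherever nothing else is named. The calculation puts this saddle point at a barrier of 11.2 kcal/mol at ωB97M-V/def2-TZVP//B3LYP-D3(BJ)/def2-SVP in the gas phase, in electronic energy, above the separated molecules. On the height of the climb, the blind forecast of 17.0 kcal/mol for the barrier in electronic energy above the separated molecules at ωB97M-V/def2-TZVP//B3LYP-D3(BJ)/def2-SVP in the gas phase proved 5.8 kcal/mol too high.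

The next thing to check is the method, with the structures left as they are. With the saddle point and the minima on both sides kept as optimised at B3LYP-D3(BJ)/def2-SVP, the barrier in electronic energy above the separated molecules in the gas phase comes to 5.9 kcal/mol at B3LYP-D3(BJ)/def2-SVP, 6.6 kcal/mol at B3LYP-D3(BJ)/6-31G(d), 5.1 kcal/mol at PBE0-D3(BJ)/def2-SVP, 13.8 kcal/mol at ωB97X-D/def2-TZVP and 11.2 kcal/mol at ωB97M-V/def2-TZVP. Three of these methods can be counted against the one that made the geometries. In electronic energy in the gas phase, the change from B3LYP-D3(BJ)/def2-SVP to B3LYP-D3(BJ)/6-31G(d)//B3LYP-D3(BJ)/def2-SVP moves the barrier, counted from the separated molecules, by 0.7 kcal/mol: the two values count as about the same. Next comes the second comparison: in electronic energy in the gas phase, the change from B3LYP-D3(BJ)/def2-SVP to PBE0-D3(BJ)/def2-SVP//B3LYP-D3(BJ)/def2-SVP moves the barrier, counted from the separated molecules, by 0.8 kcal/mol: the two values count as about the same. The third comparison stands apart: in electronic energy in the gas phase, the change from B3LYP-D3(BJ)/def2-SVP to ωB97X-D/def2-TZVP//B3LYP-D3(BJ)/def2-SVP raises the barrier, counted from the separated molecules, by 7.9 kcal/mol.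

That leaves where the step ends up. The step has a -26.8 kcal/mol reaction energy at ωB97M-V/def2-TZVP//B3LYP-D3(BJ)/def2-SVP in the gas phase, in electronic energy, between the minima at the two ends of the path. The path shows a -18.3 kcal/mol reaction energy at B3LYP-D3(BJ)/def2-SVP in the gas phase, in electronic energy, between the minima at the two ends of the path. The calculation also reaches a -36.9 kcal/mol reaction energy at ωB97M-V/def2-TZVP//B3LYP-D3(BJ)/def2-SVP in the gas phase, in electronic energy, between the separate, relaxed molecules of the two sides. The blind forecast of -24.0 kcal/mol for the reaction energy in electronic energy between the separate, relaxed molecules of the two sides at ωB97M-V/def2-TZVP//B3LYP-D3(BJ)/def2-SVP in the gas phase proved 12.9 kcal/mol too high.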